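`C[C:6](C)=[O+:4][O-:8].Fc1ccc(CC[SH:5])cc1`

Notes to self on this step. Groups at the reacting atoms: two methyl groups sit on C6, and S5 carries a two-carbon chain that ends in a benzene ring with fluorine para to the chain, all as drawn in `C[C:6](C)=[O+:4][O-:8].Fc1ccc(CC[SH:5])cc1>>C[C:6](C)([O:4][OH:8])[S:5]CCc1ccc(F)cc1`. The step drawn here, read from left to right, is an addition of the S-H bond of a single thiol molecule across a carbonyl oxide, computed in the gas phase. Left side, two molecules. The carbonyl oxide has the three-atom run C6, O4, O8: C6 is double-bonded to O4, O4 bears a formal positive charge, and O8 is a terminal oxygen with a formal negative charge. The thiol has S5 bonded to H5 and to a methylene carbon of the chain. Right side, one molecule, holding every atom of the two on the left. C6 has three partners on the left, the two methyl carbons and O4, and four on the right, with S5 added. S5 has a methylene carbon and H5 on the left, that methylene carbon and C6 on the right, and the product is a sulfide at that atom. O8 has one partner on the left, O4, and two on the right, O4 and the former H5, which gives a hydroperoxy group on C6. The product is drawn with no formal charges. Two bonds are new on the product side, C6-S5 and O8-H5. One bond is gone, S5-H5: H5 passes from S5 to O8. C6-O4 drops to a single bond. All energies are electronic energies in the gas phase; each reaction energy is taken between the separate, relaxed molecules of the two sides; the two levels differ in how the energy is computed, not in the structures: the geometries are those of B3LYP-D3(BJ)/def2-SVP. The reaction energy of this step is -44.1 kcal/mol at M06-2X/def2-TZVP, -43.2 kcal/mol at ωB97M-V/def2-TZVP: the reaction energy shifts by +0.9 kcal/mol. Over 92 counted steps of this class, shifts run from +0.7 kcal/mol to +1.2 kcal/mol in eight cases of ten, with a median of +0.9 kcal/mol; among those counted, this step lies inside that span. On a further step of the class, add 0.9 kcal/mol to its reaction energy at M06-2X/def2-TZVP to estimate the one at ωB97M-V/def2-TZVP, give or take 0.3 kcal/mol, that span's farthest reach from its median; it is the shift's spread that the margin measures: how near either level comes to the true value is another matter. On this step -44.1 kcal/mol plus 0.9 kcal/mol gives -43.2 kcal/mol, which is the value computed at ωB97M-V/def2-TZVP to the tenth; without the median shift the two values lie 0.9 kcal/mol apart.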